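As drawn, `CC(=O)[C@H]1[N:4](C)[CH2:8]1>>CC(=O)[C@H]1[NH+:4](C)[CH-:8]1` has a methyl group on N4 and an acetyl group on the ring carbon next to N4, while C8, the other ring neighbour of N4, carries H8 and a second hydrogen. This step is classed by the bonds that change in it: a hydrogen-nitrogen bond forms and a carbon-hydrogen bond breaks; the other members are steps that start from one molecule, taken from two public data sets and computed anew, that share this pattern. The class takes in which changing bonds share an atom and leaves out all else in a structure; in size the members go up to 9 non-hydrogen atoms. The reactant `CC(=O)[C@@H]1[CH2:8][N:4]1C` is an aziridine: a three-membered ring of one nitrogen and two carbons, with a ketone carbonyl attached directly to the ring. The carbon that bears the acetyl group also holds one hydrogen and is the single drawn stereocentre. N4 is neutral in the reactant, has three bonds, all to carbon, and keeps a lone pair that the drawing leaves implicit. The neutral methylene carbon C8 has no heavy-atom substituent outside the ring. The carbonyl carbon lies two bonds from N4 and two bonds from C8. In the step the C8-H8 bond breaks and the N4-H8 bond forms, with H8 passing between two atoms that are directly bonded to each other. In the product `CC(=O)[C@@H]1[CH-:8][NH+:4]1C`, N4 now bears the former H8 and a formal positive charge, and C8, down to one hydrogen, bears a formal negative charge. The two opposite charges stand on adjacent ring atoms, and the molecule as a whole is neutral. In this class one molecule passes through the saddle point; level, geometries and harmonic frequencies: B3LYP-D3(BJ)/def2-SVP; an ideal gas, 298.15 K, 1 atm; barriers count from the minimum at the reactant end of the path. A Gibbs free energy of activation adds to the electronic barrier the changes in zero-point energy, thermal enthalpy and, times minus the temperature, entropy. This step's barrier is 69.5 kcal/mol in electronic energy and 66.1 kcal/mol in free energy: a correction of -3.4 kcal/mol. A lone molecule gives up neither its translation nor much of its rotation on the way up, so the entropy term stays small: -0.1 kcal/mol. Four in five of 197 counted steps of the class show a correction from -4.4 kcal/mol to -3.0 kcal/mol, median -3.7 kcal/mol; this step's correction lies inside that range. A margin of 0.7 kcal/mol around the electronic barrier less 3.7 kcal/mol took in at least four in five of these steps: keep it for a further step. Here: 69.5 kcal/mol less 3.7 kcal/mol leaves 65.8 kcal/mol, against 66.1 kcal/mol computed: 0.3 kcal/mol apart, inside the margin.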